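Which bonds have to be made and broken in `CC1[CH:3](O)[CH:9]1[OH:8].O=[C:2]=[O:6]>>CC([CH:3](O)[C:2](=O)[OH:6])[CH:9]=[O:8]`, and how high is the barrier of that step?

In this step a carbon-carbon bond forms, a hydrogen-oxygen bond forms, a carbon-carbon bond breaks, a hydrogen-oxygen bond breaks, a carbon-oxygen single bond becomes a double bond and a carbon-oxygen double bond becomes a single bond; the steps of its class, steps that start from two molecules, taken from a public data set and computed anew, all share this pattern of bonds between the same elements. Membership goes by the changing bonds and by which of them share an atom, not by what else the molecules bear; the largest member has 10 non-hydrogen atoms.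

C3-C2 and O6-H8 form, while C3-C9 and O8-H8 break. C9-O8 rises to a double bond, and C2-O6 drops to a single bond. One molecule, `CC1[CH:3](O)[CH:9]1[OH:8]`, is a cyclopropane with three ring carbons: C3, C9 and a third carbon that carries a methyl group. C3 bears a hydroxyl group and one hydrogen, and C9 bears one hydrogen and the hydroxyl oxygen O8, whose hydrogen is H8. The other molecule, `O=[C:2]=[O:6]`, is carbon dioxide: C2 is its central carbon, doubly bonded to O6 and to another oxygen. At the saddle point the reacting atoms C3, C2, O6, H8, O8 and C9 form a ring of six atoms. In the product, `CC([CH:9]=[O:8])[CH:3](O)[C:2](=O)[OH:6]`, the three-membered ring is open: C3 now bears a carboxylic acid group made up of C2, O6, H8 and the other oxygen, and C9 with O8 is an aldehyde group on the methyl-bearing carbon.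

Both barriers are electronic energies in the gas phase, counted from the separated molecules, on geometries from B3LYP-D3(BJ)/def2-SVP. At B3LYP-D3(BJ)/def2-SVP this step's barrier is 24.5 kcal/mol, at ωB97M-V/def2-TZVP 33.9 kcal/mol: a move by +9.4 kcal/mol. The class's own record, 119 steps computed alike: a median move of +9.9 kcal/mol, eight of ten from +7.4 kcal/mol to +12.7 kcal/mol: this step lies inside that span. For a next step computed alike expect the barrier at ωB97M-V/def2-TZVP within 2.8 kcal/mol of its barrier at B3LYP-D3(BJ)/def2-SVP plus the class's median: the sum lay that near in eight of ten or more of the steps counted. This step itself: 24.5 kcal/mol at B3LYP-D3(BJ)/def2-SVP against 33.9 kcal/mol at ωB97M-V/def2-TZVP, 9.4 kcal/mol apart; with the median added 34.4 kcal/mol, 0.5 kcal/mol apart: within the allowance. This step is one of the 119 steps counted.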